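What sits on the reacting atoms? In `C=C[N:8]=[N+:4]=[N-:9].C[C:7]#[C:6]c1ccco1>>C=C[n:8]1[n:4][n:9][c:6](-c2ccco2)[c:7]1C`, N8 carries a vinyl group, C7 a methyl group and C6 a furan ring, while N4 and N9 carry no substituent.

As drawn, from left to right, this step is a 1,3-dipolar cycloaddition of an azide to an alkyne.

Which bonds must form? Two bonds form, N8-C7 and N9-C6, and the product carries a new ring of five atoms.

What would one expect from these structures? The forecaster reasoned that neither partner was strongly polarised, so the frontier orbital match should be mediocre. It expected the vinyl group to make N9 a bit less nucleophilic. It expected the furan ring to leave the alkyne unactivated toward the azide terminus. The forecaster thought the methyl group on C7 would add a little more to the climb. The forecaster concluded that these points should push the barrier up. The forecaster reasoned that two new carbon-nitrogen sigma bonds and an aromatic ring should outweigh the loss of an alkyne pi bond and an azide pi bond, so the step should run strongly downhill.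

How high is the barrier? What follows is electronic energy at ωB97M-V/def2-TZVP on geometries from B3LYP-D3(BJ)/def2-SVP in the gas phase, with each barrier counted from the separated molecules, wherever nothing else is named. For this saddle point the calculation finds a barrier that comes to 20.4 kcal/mol above the separated molecules, in electronic energy at ωB97M-V/def2-TZVP//B3LYP-D3(BJ)/def2-SVP in the gas phase.

The blind forecast of 25.0 kcal/mol for the barrier in electronic energy above the separated molecules at ωB97M-V/def2-TZVP//B3LYP-D3(BJ)/def2-SVP in the gas phase lies 4.6 kcal/mol over the calculated value.

From where can the count start? For two partners it can start from the separated molecules or from the complex that they form. The complex as starting point gives a barrier that comes to 25.1 kcal/mol above the complex of the two partners, in electronic energy at ωB97M-V/def2-TZVP//B3LYP-D3(BJ)/def2-SVP in the gas phase.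

How far apart do the two starting points lie? Counted from the complex of the two partners the barrier in electronic energy at B3LYP-D3(BJ)/def2-SVP in the gas phase is 6.2 kcal/mol higher than counted from the separated molecules. Keep basis-set superposition in mind: with a double-zeta basis, partners that sit close use each other's basis functions, so the complex and the saddle point both come out a few kcal/mol too low relative to the separated molecules.

What does the level of theory do to the barrier? Keeping the structures of the saddle point and of the minima on both sides as B3LYP-D3(BJ)/def2-SVP gave them, the barrier in electronic energy above the separated molecules in the gas phase is 14.3 kcal/mol at B3LYP-D3(BJ)/def2-SVP, 14.6 kcal/mol at PBE0-D3(BJ)/def2-SVP, 20.4 kcal/mol at ωB97X-D/6-311+G(d,p) and 20.4 kcal/mol at ωB97M-V/def2-TZVP.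

With B3LYP-D3(BJ)/def2-SVP as the reference, PBE0-D3(BJ)/def2-SVP//B3LYP-D3(BJ)/def2-SVP moves the barrier, counted from the separated molecules, by no more than 0.3 kcal/mol, in electronic energy in the gas phase: the two values count as about the same.

With B3LYP-D3(BJ)/def2-SVP as the reference, ωB97X-D/6-311+G(d,p)//B3LYP-D3(BJ)/def2-SVP gives a barrier, counted from the separated molecules, that is 6.1 kcal/mol higher, in electronic energy in the gas phase.

Where does the step lead? The triazole side stands at a reaction energy of -72.0 kcal/mol between the separate, relaxed molecules of the two sides, in electronic energy at ωB97M-V/def2-TZVP//B3LYP-D3(BJ)/def2-SVP in the gas phase.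

The blind forecast of -55.0 kcal/mol for the reaction energy in electronic energy between the separate, relaxed molecules of the two sides at ωB97M-V/def2-TZVP//B3LYP-D3(BJ)/def2-SVP in the gas phase lies 17.0 kcal/mol over the calculated value.

The path itself shows a reaction energy of -67.3 kcal/mol between the minima at the two ends of the path, in electronic energy at ωB97M-V/def2-TZVP//B3LYP-D3(BJ)/def2-SVP in the gas phase. The geometry's own method shows a reaction energy of -65.1 kcal/mol between the minima at the two ends of the path, in electronic energy at B3LYP-D3(BJ)/def2-SVP in the gas phase.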